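At the reactant end of the path stands the sultine `O=[S@@:3]1[CH2:6][C:7](C(F)F)=[CH:9][CH2:1][O:2]1`, a ring of six atoms: S3, O2, C1, C9, C7 and C6. S3 carries an oxygen of its own by a double bond, outside the ring, and its two ring neighbours are O2 and C6. O2 is joined to C1, a methylene carbon, and C6 is a second methylene carbon, joined to C7. C7 bears the difluoromethyl group and is linked to C9 by the one carbon-carbon double bond of the ring. C9 carries a single hydrogen and is joined to C1.

The step as drawn is `O=[S@@:3]1[CH2:6][C:7](C(F)F)=[CH:9][CH2:1][O:2]1>>O=[S:3]=[O:2].FC(F)[C:7](=[CH2:6])[CH:9]=[CH2:1]`. As drawn, from left to right, this step is a retro-hetero-Diels-Alder loss of sulfur dioxide from a sultine to a diene. On the left stands one ring; on the right stand two separate molecules, sulfur dioxide `O=[S:3]=[O:2]` and the diene `[CH2:1]=[CH:9][C:7](=[CH2:6])C(F)F`. Two bonds break in the drawing, C6-S3 and C1-O2. On the right, C6-C7 rises to a double bond, and so does C9-C1. C7-C9 drops to a single bond, and O2-S3 rises to a double bond. The difluoromethyl group stays on C7, and S3 leaves with both of its oxygens, O2 among them.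

The drawing gives the two ends of the step; the heights and positions between them have to come from the calculation. What follows is electronic energy at B3LYP-D3(BJ)/def2-SVP in the gas phase wherever nothing else is named, with each barrier counted from the minimum at the reactant end of the path. The path computed for this step runs through the exo saddle point, though the endo one is lower in energy. Bond orders are Wiberg bond orders in the IAO basis. The bonds to look at are C6-S3 and C1-O2. 1% into the stretch of the path in which the bonds change, the electronic energy at B3LYP-D3(BJ)/def2-SVP in the gas phase stands at 5.4 kcal/mol above the minimum at the reactant end of the path; C6-S3 is 1.91 Å long (bond order 0.79), C1-O2 is 1.45 Å long (0.92).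

How high is the barrier of this step? The calculation gives a barrier in electronic energy above the minimum at the reactant end of the path at B3LYP-D3(BJ)/def2-SVP in the gas phase that comes to 24.3 kcal/mol. Beside it stands a barrier in electronic energy above the minimum at the reactant end of the path at ωB97M-V/def2-TZVP//B3LYP-D3(BJ)/def2-SVP in the gas phase that comes to 29.6 kcal/mol. The path has a single stage.

Where does the transition state lie? The transition state comes at 52% of the stretch of the path in which the bonds change. How far have the bond changes come there? Judged by how far the bond changes have come at the transition state, 57% on average (under 40% early, over 60% late), the transition state is central; the per cent of the stretch says where it lies on the way, which is another measure. The bonds to read at the transition state are again C6-S3 and C1-O2. 52% into the stretch of the path in which the bonds change, the electronic energy at B3LYP-D3(BJ)/def2-SVP in the gas phase stands at 24.3 kcal/mol above the minimum at the reactant end of the path; C6-S3 is 2.34 Å long (bond order 0.38), C1-O2 is 1.97 Å long (0.40). At 52% of that stretch the path is not yet at its end: the energy there lies 12.5 kcal/mol above the minimum at the product end of the path. The calculation finds a reaction energy in electronic energy between the minima at the two ends of the path at B3LYP-D3(BJ)/def2-SVP in the gas phase that comes to 11.8 kcal/mol.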